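`[NH-:8][O:7][CH:9]=[NH2+:1].[H][H]`

Two bonds have to be made and one has to be broken: N8-Ha forms, C9-Hb forms, and Ha-Hb breaks. The whole change reads `[NH-:8][O:7][CH:9]=[NH2+:1].[H][H]>>[NH2:8][O:7][CH2:9][NH2:1]`.

What do the drawn structures show? The first reactant, `[NH-:8][O:7][CH:9]=[NH2+:1]`, is a chain of four heavy atoms. N8 carries a formal negative charge and is bonded to O7. O7 is bonded to C9. C9 is drawn with a double bond to N1, and N1 carries the formal positive charge. The second reactant, `[H][H]`, is the hydrogen molecule. In the product `[NH2:8][O:7][CH2:9][NH2:1]` both formal charges are gone, and N8 and C9 each hold one of the two hydrogen atoms.

What happens to the carbon-nitrogen double bond? C9-N1 drops to a single bond, as the drawing of the product shows.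

Which atoms take part at the saddle point? N8, O7 and C9 are three neighbours in the chain, and Ha and Hb bridge the two ends of this unit. The reacting atoms thus form a ring of five atoms.

Three questions are open. Does the splitting of the hydrogen molecule pass through an intermediate? Where on the path does the transition state lie? How high is the barrier?

Two conventions are needed for what comes next. For the bonds, by bond order is meant the Wiberg bond order in the IAO basis, by charge the IAO charge. For the energies, what follows is electronic energy at B3LYP-D3(BJ)/def2-SVP in the gas phase wherever nothing else is named, with each barrier counted from the complex of the two partners.

Is there an intermediate with only one hydrogen atom handed over? According to the calculation, the path runs in one stage.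

Where do the two hydrogen atoms stand near the reactant end of the path? The things to look at are the distance of Ha from N8, the distance of Hb from C9, and the length of the hydrogen molecule itself. The calculation gives a point there: 3% into the stretch of the path in which the bonds change, the electronic energy at B3LYP-D3(BJ)/def2-SVP in the gas phase stands at 5.1 kcal/mol above the complex of the two partners; N8-Ha is 1.94 Å long (bond order 0.11), C9-Hb is 2.44 Å long (0.04), Ha-Hb is 0.82 Å long (0.88).

The same three distances and their bond orders are worth reading again at the top of the profile. Where is that top? In the calculation, the transition state lies at 54% of the stretch of the path in which the bonds change. At this place, 54% into the stretch of the path in which the bonds change, the electronic energy at B3LYP-D3(BJ)/def2-SVP in the gas phase stands at 14.7 kcal/mol above the complex of the two partners; N8-Ha is 1.48 Å long (bond order 0.40), C9-Hb is 1.83 Å long (0.27), Ha-Hb is 0.95 Å long (0.56).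

How is this transition state to be placed between reactants and product? The calculation has a verdict: judged by how far the bond changes have come, the transition state is early.

At which places of the path does each of the three bonds pass the midpoint of its own change? For the bond of the hydrogen molecule, Ha-Hb reaches half of its change at 59% of the stretch of the path in which the bonds change. For the two new bonds, N8-Ha reaches half of its change at 60% of that stretch, and C9-Hb reaches half of its change at 67% of that stretch.

How high is the climb? The path's own profile gives a barrier of 14.7 kcal/mol in electronic energy above the complex of the two partners at B3LYP-D3(BJ)/def2-SVP in the gas phase. On the same geometries, the second level of theory gives a barrier of 17.5 kcal/mol in electronic energy above the complex of the two partners at ωB97M-V/def2-TZVP//B3LYP-D3(BJ)/def2-SVP in the gas phase.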